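What the forecaster could see: the two structures, the bonds that change, the level and the medium. What it could not see: any number of the calculation. Its reasoning starts from the drawing and from nothing else.

The step as drawn is `CC[C:4](C(=O)OC)=[N+:6]=[N-:1].FC(F)[C:8]#[CH:9]>>CC[C@@:4]1(C(=O)OC)[N:6]=[N:1][CH:9]=[C:8]1C(F)F`. As drawn, from left to right, this step is a 1,3-dipolar cycloaddition of a diazo compound to an alkyne. Partner A is `CC[C:4](=[N+:6]=[N-:1])C(=O)OC`, which bears N1, C4 and N6, and partner B is `[CH:9]#[C:8]C(F)F`, which bears C8 and C9.

Reading the drawing first. C4 carries an ethyl group and the ester group and is double-bonded to N6, with N1 at the end of the diazo unit. C8 carries the difluoromethyl group, C9 carries a hydrogen, and a triple bond joins the two. The new bonds are C4-C8 and N1-C9, so a five-membered ring closes through C4, N6, N1, C9 and C8. C4-N6 drops to a single bond, C8-C9 is drawn double in the product, and C4 ends as a ring carbon that still bears both of its groups.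

The forecaster reasoned that C4 would be the nucleophilic end of the dipole. It thought the ester group on that carbon would pull density away and make partner A less reactive. It expected the ethyl group to hinder the atom that must become a fully substituted ring carbon. The forecaster judged partner B a reasonable acceptor thanks to its difluoromethyl group, but it thought the two substituted atoms C4 and C8 would have to meet each other. The forecaster concluded that these handicaps should raise the barrier, and that a strongly exothermic single pass should keep it in check.

For the geometry, the forecaster expected both forming bonds to be long and similar in length, with C4-C8 slightly shorter than N1-C9. It thought C4-C8 would be driven by the nucleophilic carbon and hampered by the substituents; N1-C9 would join the less nucleophilic end to an unhindered terminal carbon. The forecaster judged that a strongly exothermic step with that barrier should have a central transition state.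

Now the calculation. It locates a saddle point with a single imaginary frequency of 428i cm-1, and the path runs in one stage.

Contacts next. The optimised structure has C4-C8 measuring 2.28 Å at the transition state. The forecast of 2.30 Å for C4-C8 turned out 0.02 Å too long, which counts as a hit. On the nitrogen side it has N1-C9 measuring 2.20 Å. The forecast of 2.38 Å for N1-C9 turned out 0.18 Å too long. For scale, the product has C4-C8 measuring 1.51 Å at the product end of the path and N1-C9 measuring 1.43 Å.

How far have the bonds come? The charges are IAO charges and the bond orders are of Wiberg's kind, in the IAO basis, at B3LYP-D3(BJ)/def2-SVP. The bond order of C4-C8 at the transition state, 0.28, and that of N1-C9, 0.31, are about the same. Among the bonds already present, the saddle point has a C4-N6 bond order of 1.24 at the transition state, a C8-C9 bond order of 2.53 and an N6-N1 bond order of 2.30. C4-C8 and N1-C9 are about equally far along at the transition state, and along the path C4-C8 and N1-C9 change together. The motion across the saddle is shared out as well: C4-C8 makes up 49% of the stretching of the two forming bonds in the imaginary mode, and N1-C9 makes up 51% of the stretching of the two forming bonds in the imaginary mode. On average the two forming bonds stand at 28% of their change in bond order at the transition state. On where the saddle point sits, the blind forecast that the transition state would be central does not hold: this is an early transition state.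

Which way does charge move between the partners? Partner A has given up 0.11 e of charge at the transition state, and partner B has taken up 0.11 e of charge at the transition state. C4 goes from a charge of -0.12 e on C4 at the reactant end of the path to a charge of -0.02 e on C4 at the transition state. C8 goes from a charge of -0.06 e on C8 at the reactant end of the path to a charge of -0.11 e on C8 at the transition state. On the orbital side, the gap from the HOMO of partner A to the LUMO of partner B at B3LYP-D3(BJ)/def2-SVP, 6.3 eV, is smaller than the gap from the HOMO of partner B to the LUMO of partner A at B3LYP-D3(BJ)/def2-SVP, 6.7 eV.

Turning to energy, what follows is electronic energy at ωB97M-V/def2-TZVP on geometries from B3LYP-D3(BJ)/def2-SVP in the gas phase, with each barrier counted from the complex of the two partners, wherever nothing else is named. Bringing the partners into the saddle geometry costs energy on both sides: the electronic distortion energy of partner A at B3LYP-D3(BJ)/def2-SVP in the gas phase, 18.8 kcal/mol, is larger than that of partner B, 11.1 kcal/mol. Against that stands an electronic interaction energy of -20.6 kcal/mol between the two distorted partners at the transition state at B3LYP-D3(BJ)/def2-SVP in the gas phase. The 18.8 kcal/mol of electronic energy to distort partner A, the 11.1 kcal/mol of electronic energy to distort partner B and the electronic interaction energy of -20.6 kcal/mol between them add up to the barrier of 9.3 kcal/mol in electronic energy above the separated molecules at B3LYP-D3(BJ)/def2-SVP in the gas phase.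

The whole step comes with a reaction energy of -46.2 kcal/mol between the minima at the two ends of the path, in electronic energy at ωB97M-V/def2-TZVP//B3LYP-D3(BJ)/def2-SVP in the gas phase. To get there the pair has to pass a barrier of 20.2 kcal/mol above the complex of the two partners, in electronic energy at ωB97M-V/def2-TZVP//B3LYP-D3(BJ)/def2-SVP in the gas phase. The blind forecast of 20.0 kcal/mol for the barrier in electronic energy above the complex of the two partners at ωB97M-V/def2-TZVP//B3LYP-D3(BJ)/def2-SVP in the gas phase turned out 0.2 kcal/mol too low, which counts as a hit.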